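Six atoms of `N#CCS[C:3]([O:7][CH2:2][CH:6]=[CH2:8])=[S:5]` run in one chain: S5, C3, O7, C2, C6 and C8. C3 carries three heteroatoms: the doubly bonded sulfur S5, the oxygen O7 and a second sulfur that bears the cyanomethyl group. O7 links C3 to the allyl group, with the methylene end C2 on O7 and the terminal alkene carbon C8 joined to C6 by the double bond. The step as drawn is `N#CCS[C:3]([O:7][CH2:2][CH:6]=[CH2:8])=[S:5]>>N#CCS[C:3](=[O:7])[S:5][CH2:8][CH:6]=[CH2:2]`. On the right, C3 carries O7 as a carbonyl oxygen beside two sulfurs, S5 bears the allyl group through C8, and C2 is now the terminal alkene carbon. Reading across the arrow, S5-C8 forms and O7-C2 breaks, C3-O7 rises to a double bond and S5-C3 drops to a single bond, C2-C6 rises to a double bond and C6-C8 drops to a single bond. As drawn, from left to right, this step is a concerted [3,3] rearrangement of an O-allylic thiono compound to the S-allylic thiolo compound. At the transition state of the calculation, the reacting atoms form a ring of six atoms in a boat shape.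

How high does that saddle point lie, and what does the height become when the same geometries go to other levels? One saddle point can carry several barrier values, each correct for its own setting. The setting, unless another is named: electronic energy, ωB97M-V/def2-TZVP//B3LYP-D3(BJ)/def2-SVP, the gas phase; a barrier is measured from the reactant at its lowest located minimum. In that setting the calculation arrives at a barrier of 26.5 kcal/mol above the reactant at its lowest located minimum, in electronic energy at ωB97M-V/def2-TZVP//B3LYP-D3(BJ)/def2-SVP in the gas phase.

What does each level make of the same structures? With the saddle point and the minima on both sides kept as optimised at B3LYP-D3(BJ)/def2-SVP, the barrier in electronic energy above the reactant at its lowest located minimum in the gas phase comes to 21.3 kcal/mol at B3LYP-D3(BJ)/def2-SVP, 26.1 kcal/mol at M06-2X/6-311+G(d,p), 24.2 kcal/mol at PBE0-D3(BJ)/def2-TZVP, 26.5 kcal/mol at ωB97X-D/def2-TZVP and 26.5 kcal/mol at ωB97M-V/def2-TZVP. How far does each value stand from the one at the geometry's own level? The comparisons go one level at a time. From B3LYP-D3(BJ)/def2-SVP to M06-2X/6-311+G(d,p)//B3LYP-D3(BJ)/def2-SVP the barrier, counted from the reactant at its lowest located minimum, rises by 4.8 kcal/mol; both barriers are in electronic energy in the gas phase. Next, from B3LYP-D3(BJ)/def2-SVP to PBE0-D3(BJ)/def2-TZVP//B3LYP-D3(BJ)/def2-SVP the barrier, counted from the reactant at its lowest located minimum, rises by 2.9 kcal/mol; both barriers are in electronic energy in the gas phase. Then, from B3LYP-D3(BJ)/def2-SVP to ωB97X-D/def2-TZVP//B3LYP-D3(BJ)/def2-SVP the barrier, counted from the reactant at its lowest located minimum, rises by 5.2 kcal/mol; both barriers are in electronic energy in the gas phase.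

Where does the step lead? The path closes with a -13.0 kcal/mol reaction energy between the minima at the two ends of the path, in electronic energy at B3LYP-D3(BJ)/def2-SVP in the gas phase. The step ends with a -14.8 kcal/mol reaction energy between the minima at the two ends of the path, in electronic energy at ωB97M-V/def2-TZVP//B3LYP-D3(BJ)/def2-SVP in the gas phase.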